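`O=[C:6]([N:4]=[N+:8]=[N-:2])[C:1]1(c2ccccn2)CCC1>>[N:2]#[N:8].O=[C:6]=[N:4][C:1]1(c2ccccn2)CCC1`

`COc1ccccc1[C:1]1([C:6](=O)[N:4]=[N+:8]=[N-:2])CCC1>>COc1ccccc1[C:1]1([N:4]=[C:6]=O)CCC1.[N:8]#[N:2]`

One class holds both reactions shown: taken from left to right as drawn, either one is a Curtius rearrangement.

One group is changed between the two reactions: the substituent on C1 is a 2-pyridyl ring in the 2-pyridyl member and a 2-methoxyphenyl ring in the 2-methoxyphenyl member. On the left-hand side of each member stands a single molecule, an acyl azide: C1, an atom of a four-membered carbon ring, is bonded to the carbonyl carbon C6, and C6 carries the chain N4, N8, N2. On the right-hand side of each member stand two molecules: dinitrogen, made of N8 and N2, and an isocyanate in which N4 is bonded to C1 and to C6, with C6 bonded to the oxygen. The right-hand side has one new bond, C1-N4. Two bonds are gone, C1-C6 and N4-N8. Of the pairs bonded on both sides, C6-N4 rises to a double bond and N8-N2 rises to a triple bond. The changed group sits directly on C1, an atom whose bonds change, on both sides of both members; C1 holds C6 on the left and N4 on the right. Within the group, the atom bonded to C1 is a ring carbon. In the 2-pyridyl member the ring nitrogen stands next to that carbon; in the 2-methoxyphenyl member the methoxy group stands on the ring carbon next to it.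

Reactants and products keep the structures optimised at B3LYP-D3(BJ)/def2-SVP, where their harmonic frequencies are computed as well; the level B3LYP-D3(BJ)/def2-SVP and the gas phase are common to the four reaction energies; which member has the lower, that is the more negative, reaction energy is said only for differences above 1.0 kcal/mol; a reaction energy is, for both members, the difference between the separate, relaxed molecules of the two sides, left-hand side subtracted from right-hand side; free energy is meant at 298.15 K, with each molecule as an ideal gas at 1 atm; where one molecule becomes two, vibration is traded for the free motion of a further molecule, and the entropy so gained puts the reaction energy in free energy below the electronic one. The reaction energies in electronic energy are -46.3 kcal/mol (the 2-pyridyl member) and -44.6 kcal/mol (the 2-methoxyphenyl member): a difference of 1.7 kcal/mol, and the 2-pyridyl member lies lower. In free energy the 2-pyridyl member shows a reaction energy of -58.6 kcal/mol, the 2-methoxyphenyl member one of -56.9 kcal/mol; the two differ by 1.7 kcal/mol, with the 2-pyridyl member the lower. On paper, the 2-methoxyphenyl member's reaction forwards and the 2-pyridyl member's backwards add up to an exchange, whose energy is the 2-methoxyphenyl member's reaction energy less the 2-pyridyl member's. The shifts from electronic energy to free energy are -12.3 kcal/mol (the 2-pyridyl member) and -12.3 kcal/mol (the 2-methoxyphenyl member): the difference stays at +1.7 kcal/mol, the same to the tenth. For 297 pairs from 203 reactions of the class, the median shift of a reaction energy is 12.7 kcal/mol in size, the median change of a difference 0.4 kcal/mol; eight in ten differences change by 0.8 kcal/mol or less; a lower member can be named in electronic energy in 148 pairs: in free energy the same member is lower in 126, the other in none, and the call is too close in 22; this pair is part of that count. If the pair is a new one of this class, estimate the difference in free energy by the one in electronic energy; eight times out of ten the two lie within 0.8 kcal/mol; in 126 of the 148 ranked pairs the lower member stays the same; for a single reaction energy the median shift is 12.7 kcal/mol, two times the difference's 0.4 kcal/mol or more; the counts compare one setting with the other and give no verdict on the harmonic treatment. In this pair the difference is the same to the tenth at both settings, within the rule's 0.8 kcal/mol; the 2-pyridyl member stays the lower member, in electronic energy and in free energy.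

How often such an estimate holds was counted on some computed cases of the class; for further cases it may hold less often.

With the geometries unchanged, a better level, ωB97M-V/def2-TZVP, gives electronic reaction energies of -55.5 kcal/mol for the 2-pyridyl member and -54.2 kcal/mol for the 2-methoxyphenyl member.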